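`CCO[C:3]1=[CH:11][C@H:7]2[CH2:2][CH2:5][C@@H:4]1[C:10](C#N)=[C:8]2C#N`

Take C7-C2 and C4-C5, the two bonds that have to break, and find them in the drawing: `CCO[C:3]1=[CH:11][C@H:7]2[CH2:2][CH2:5][C@@H:4]1[C:10](C#N)=[C:8]2C#N>>CCO[c:3]1[cH:11][cH:7][c:8](C#N)[c:10](C#N)[cH:4]1.[CH2:2]=[CH2:5]`. The step drawn here, read from left to right, is a retro-Diels-Alder loss of an alkene from a bicyclooctadiene to an arene.

What does the reactant look like? C7 and C4 are the two bridgehead carbons, each with one hydrogen, and three bridges of two carbons each join them. One bridge is C2 and C5, two methylene carbons joined by a single bond. Another is C11 and C3, drawn with a double bond: C11 stands on C7 and carries a hydrogen, and C3 stands on C4 and carries the ethoxy group through its oxygen. The remaining bridge is C8 and C10, also drawn with a double bond: C8 stands on C7, C10 stands on C4, and each of them carries a cyano group.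

Which atoms make up the ethene? C2 and C5. With C7-C2 and C4-C5 gone, that bridge stands alone as a molecule of two carbons with two hydrogens on each, and C5-C2 rises to a double bond.

And what becomes of the other six carbons? C3, C11, C7, C8, C10 and C4 form one six-membered ring of the reactant, where C11-C3 and C10-C8 are drawn double and C7-C11, C7-C8, C3-C4 and C4-C10 are drawn single. The product draws these same six atoms as a benzene ring.

One level serves throughout, B3LYP-D3(BJ)/def2-SVP, and the energies are electronic; every structure stays as optimised in the gas phase; a solvent model changes the energy alone; barriers are heights above the reactant at its lowest located minimum. This step has a barrier of 32.5 kcal/mol in the gas phase and one of 30.8 kcal/mol in a conductor-like polarizable continuum model of acetonitrile: the change of medium shifts the barrier by -1.7 kcal/mol. Among the steps counted for the class, 158 in all, the median shift of the barrier is -0.7 kcal/mol; eight of ten lie between -1.2 kcal/mol and -0.1 kcal/mol; this step is one of the counted; it lies below that span. As for a further step of this class, take 0.7 kcal/mol off the value in the gas phase, and the result estimates that step's barrier in the conductor-like model of acetonitrile, in most cases within 0.6 kcal/mol, the span's greatest distance from the median; the margin speaks of the shift alone and leaves open whether the continuum model is right; more than half of the median shift is margin here (0.6 kcal/mol of 0.7 kcal/mol): the direction carries to a further step, the size much less so. This step's barrier by the rule is 32.5 kcal/mol less 0.7 kcal/mol, which is 31.8 kcal/mol, beside 30.8 kcal/mol computed in the conductor-like model of acetonitrile; the gap, 1.0 kcal/mol, lies outside the margin; with nothing taken off the gap would be 1.7 kcal/mol.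

How often such an estimate holds was counted on some computed cases of the class; for further cases it may hold less often.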